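A first look at the structures meets one step, `C=[CH2:5].[H]/N=C(/N)[N:8]=[C:2]=O>>[H]/N=C(/N)[NH:8][C:2](=O)[CH:5]=C`. Partner A is `C=[CH2:5]`, which bears C5 and H5, and partner B is `[H]/N=C(/N)[N:8]=[C:2]=O`, which bears C2 and N8. As drawn, C2 carries the oxygen and is doubly bonded to N8, and N8 is attached to the carbon that bears the imine and amino nitrogens. C2-C5 forms, N8-H5 forms, C5-H5 breaks and N8-C2 drops to a single bond, and the reacting atoms form a ring of four atoms. The product keeps the carbonyl on C2, now joined to the vinyl group built on C5, and the former H5 is bonded to N8.

The forecaster thought at once of a vinylic carbon-hydrogen bond adding across the nitrogen-carbon double bond of the isocyanate. It reasoned that four-centre processes of this kind were orbitally awkward. The forecaster argued that the hydrogen would have to pass over the forming carbon-carbon bond. It judged the vinylic bond to be strong and thought that its breaking would be poorly repaid until the new bond to nitrogen was largely made. The isocyanate carbon should be electrophilic, which should help the carbon-carbon bond to begin forming. N8 should be a reasonable proton acceptor, and the forecaster mistakenly reasoned that its substituent would push electron density onto it, whereas this carbon-bound amidine group draws density away. Partner A was expected to offer no activation, having neither an allylic hydrogen nor any polarization. The forecaster inferred a figure for the barrier from this balance. The forecaster pictured the hydrogen roughly midway between the two heavy atoms. It reasoned that the forming carbon-carbon bond and the compact ring would force the hydrogen onward to nitrogen before the crest. The forecaster assigned a length to each of C5-H5 and N8-H5 and expected N8-H5 to be the shorter of the two. Overall the transition state was expected to be central, neither early nor late.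

The calculation can now be set against this reasoning. Energies are given in electronic energy at M06-2X/def2-TZVP//B3LYP-D3(BJ)/def2-SVP in the gas phase, unless something else is named, and a barrier is counted from the separated molecules. The frontier orbitals of the two partners offer the opening comparison: the gap from the HOMO of partner A to the LUMO of partner B at B3LYP-D3(BJ)/def2-SVP, 7.2 eV, and the gap from the HOMO of partner B to the LUMO of partner A at B3LYP-D3(BJ)/def2-SVP, 7.1 eV, are about the same. For the height of the step, the calculation reaches a barrier in electronic energy above the separated molecules at M06-2X/def2-TZVP//B3LYP-D3(BJ)/def2-SVP in the gas phase that comes to 58.8 kcal/mol. The blind forecast of 55.0 kcal/mol for the barrier in electronic energy above the separated molecules at M06-2X/def2-TZVP//B3LYP-D3(BJ)/def2-SVP in the gas phase lies 3.8 kcal/mol under the calculated value.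

The crest itself is characterised by a single imaginary frequency of 1065i cm-1. Within that mode, N8-H5 makes up 58% of the stretching of the three forming and breaking bonds in the imaginary mode, and C5-H5 makes up 40% of the stretching of the three forming and breaking bonds in the imaginary mode. C2-C5 makes up 3% of the stretching of the three forming and breaking bonds in the imaginary mode.

The geometry comes next, beginning with the bond that breaks. Partner A starts from a C5-H5 distance of 1.10 Å at the reactant end of the path. The optimised structure at the crest has a C5-H5 distance of 1.24 Å at the transition state. The forecast of 1.38 Å for C5-H5 is 0.14 Å longer than the calculated value.

The bond that H5 makes to nitrogen ends at an N8-H5 distance of 1.01 Å at the product end of the path. Its computed value at the crest is an N8-H5 distance of 1.56 Å at the transition state. The forecast of 1.32 Å for N8-H5 is 0.24 Å shorter than the calculated value.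

The new carbon-carbon link appears with a C2-C5 distance of 1.69 Å, set beside a C2-C5 distance of 1.49 Å at the product end of the path.

Lengths alone leave the electronic picture open, and two further measures fill it in. Charges are IAO charges and bond orders are Wiberg bond orders in the IAO basis, at B3LYP-D3(BJ)/def2-SVP. Charge moves in the same step: partner A has given up 0.34 e of charge at the transition state, and partner B has taken up 0.34 e of charge at the transition state. On the migrating hydrogen the calculation has 0.13 e on H5 at the reactant end of the path and 0.29 e on H5 at the transition state.

The computed structure carries a bond order of 0.66 for C2-C5 and a bond order of 0.24 for N8-H5. Beside them stand a bond order of 0.52 for C5-H5 and a bond order of 1.42 for N8-C2. Expressed as progress, C2-C5 has made 66% of its change in bond order, and N8-H5 has made 27% of its change in bond order. C5-H5 has made 46% of its change in bond order. The three forming and breaking bonds have made 46% of their change in bond order on average. The calculation assigns a synchronicity of 0.79 at the transition state. Along the path C2-C5 changes before N8-H5, and along the path C2-C5 changes before C5-H5. Along the path the bonds change in one stage. The blind forecast that the transition state would be central holds: the transition state is central.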